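`CC(C)/[CH:2]=[S+:9]/[O-:3].c1csc([CH:4]=[CH2:1])n1`

What is the barrier of this step, and which number does that word stand for? The ring of five atoms in which the bonds change is built from C2, S9 and O3 of one partner and from C1 and C4 of the other, in the reaction `CC(C)/[CH:2]=[S+:9]/[O-:3].c1csc([CH:4]=[CH2:1])n1>>CC(C)[C@H:2]1[S:9][O:3][C@H:4](c2nccs2)[CH2:1]1`. The step drawn here, read from left to right, is a 1,3-dipolar cycloaddition of a sulfine (a thiocarbonyl oxide) to an alkene. C2 carries the isopropyl group, and C4 carries the ring that holds sulfur and nitrogen. Two bonds form, C2-C1 and O3-C4. C2-S9 drops to a single bond, and C1-C4 drops to a single bond. The product ring keeps S9 and O3 side by side, with C1 between C2 and C4.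

How high does the saddle point lie, how does that height move from one kind of energy to the next, and from which zero is it counted? For the first number, unless something else is named, an energy here is an electronic energy at ωB97M-V/def2-TZVP on geometries from B3LYP-D3(BJ)/def2-SVP in the gas phase, and a barrier is counted from the separated molecules. The transition state computed for this step is the exo one. The step has a 15.2 kcal/mol barrier in electronic energy above the separated molecules at ωB97M-V/def2-TZVP//B3LYP-D3(BJ)/def2-SVP in the gas phase.

Zero-point energy is the vibrational energy that a molecule keeps even in its lowest vibrational state. Next in line stands a 16.6 kcal/mol barrier in electronic energy with zero-point energy above the separated molecules at ωB97M-V/def2-TZVP//B3LYP-D3(BJ)/def2-SVP in the gas phase. The following kind of energy brings a 16.1 kcal/mol barrier in enthalpy above the separated molecules at ωB97M-V/def2-TZVP//B3LYP-D3(BJ)/def2-SVP in the gas phase. Free energy then takes the count to a 29.7 kcal/mol barrier in free energy (harmonic, 1 atm) above the separated molecules at ωB97M-V/def2-TZVP//B3LYP-D3(BJ)/def2-SVP in the gas phase. A different treatment of the low vibrations gives a 30.7 kcal/mol barrier in free energy (low modes after Grimme, 1 atm) above the separated molecules at ωB97M-V/def2-TZVP//B3LYP-D3(BJ)/def2-SVP in the gas phase. The standard state is the last setting to change: one treatment gives a 27.8 kcal/mol barrier in free energy (harmonic, 1 M) above the separated molecules at ωB97M-V/def2-TZVP//B3LYP-D3(BJ)/def2-SVP in the gas phase, and the other gives a 28.8 kcal/mol barrier in free energy (low modes after Grimme, 1 M) above the separated molecules at ωB97M-V/def2-TZVP//B3LYP-D3(BJ)/def2-SVP in the gas phase.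

Each of these barriers starts from the separated molecules. What happens when the count starts at the complex that the two partners form? The same saddle point then stands at a 20.4 kcal/mol barrier in electronic energy above the complex of the two partners at ωB97M-V/def2-TZVP//B3LYP-D3(BJ)/def2-SVP in the gas phase. In free energy, the count from that complex gives a 22.5 kcal/mol barrier in free energy (low modes after Grimme, 1 M) above the complex of the two partners at ωB97M-V/def2-TZVP//B3LYP-D3(BJ)/def2-SVP in the gas phase. The two zeros can also be set side by side in the calculation that supplies the geometries: counted from the complex of the two partners the barrier in electronic energy at B3LYP-D3(BJ)/def2-SVP in the gas phase is 8.6 kcal/mol higher than counted from the separated molecules. Keep basis-set superposition in mind: with a double-zeta basis, partners that sit close use each other's basis functions, so the complex and the saddle point both come out a few kcal/mol too low relative to the separated molecules.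

Where does the step lead? The ring closure has a reaction energy in electronic energy between the minima at the two ends of the path at B3LYP-D3(BJ)/def2-SVP in the gas phase that comes to -35.5 kcal/mol. The step as drawn also has a reaction energy in electronic energy between the minima at the two ends of the path at ωB97M-V/def2-TZVP//B3LYP-D3(BJ)/def2-SVP in the gas phase that comes to -30.5 kcal/mol.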